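`CC(=O)O/[CH:3]=[CH:4]/[CH:9]=[CH2:2].C=C[CH:1]=[O:8]`

C2-C1 and C3-O8: are those the bonds to make here, and what has to break? Read the labels in the drawn reaction: `CC(=O)O/[CH:3]=[CH:4]/[CH:9]=[CH2:2].C=C[CH:1]=[O:8]>>C=C[C@@H:1]1[CH2:2][CH:9]=[CH:4][C@@H:3](OC(C)=O)[O:8]1`. As drawn, from left to right, this step is a hetero-Diels-Alder reaction of a diene with a heterodienophile.

Take the diene, `[CH2:2]=[CH:9]/[CH:4]=[CH:3]/OC(C)=O`. Its chain runs from C3 through C4 and C9 to C2, with double bonds at C4-C3 and C2-C9. C3 carries one hydrogen and an acetate group, joined through the acetate's oxygen, and C2 is a methylene end. And the heterodienophile? That is `C=C[CH:1]=[O:8]`, with C1-O8 as its reacting double bond. C1 carries one hydrogen and a vinyl group.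

What changes, then? C2-C1 forms and C3-O8 forms. No bond breaks outright: C1-O8 drops to a single bond, C2-C9 drops to a single bond, C4-C3 drops to a single bond, and C9-C4 rises to a double bond. At the saddle point the reacting atoms form a ring of six atoms, and you have the exo transition state, with vinyl as the reference group.

The product is `C=C[C@@H:1]1[CH2:2][CH:9]=[CH:4][C@@H:3](OC(C)=O)[O:8]1`, with a new six-membered ring of five carbons and one oxygen. C1 now bears the vinyl group and O8, and C3 bears the acetate group and O8.

Both barriers count from the separated molecules, at B3LYP-D3(BJ)/def2-SVP in the gas phase, with geometries and harmonic frequencies of that level; in this class two molecules meet at the saddle point. At absolute zero the vibrations still hold energy, the zero-point energy; its change up to the saddle point corrects the electronic barrier. This step has an electronic barrier of 16.5 kcal/mol; with zero-point energy it stands at 18.7 kcal/mol: a correction of +2.2 kcal/mol. 630 steps of the class are counted: their median correction is +2.0 kcal/mol, and four of five run from +1.4 kcal/mol to +2.5 kcal/mol; this step's correction lies inside that range. An estimate for a further step of the class: its electronic barrier and 2.0 kcal/mol on top, give or take 0.6 kcal/mol; at least four counted steps in five bear that out. On this step the rule predicts 18.5 kcal/mol, the calculation finds 18.7 kcal/mol, 0.2 kcal/mol away, inside the margin.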